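The bonds to make and to break can be read off the drawn step: `F[C:9](=[CH2:4])[CH:6]=[O:8].C1CO[CH:1]=[CH:5]C1>>F[C:9]1=[CH:6][O:8][C@H:5]2CCCO[C@H:1]2[CH2:4]1`. The step drawn here, read from left to right, is a hetero-Diels-Alder reaction of a heterodiene with an alkene.

On the product side, C4-C1 and O8-C5 are new bonds. C4-C9 drops to a single bond, C6-O8 drops to a single bond and C1-C5 drops to a single bond, while C9-C6 rises to a double bond. The first molecule on the left, `[CH2:4]=[C:9](F)[CH:6]=[O:8]`, is a small open-chain aldehyde whose reacting atoms run O8, C6, C9, C4. C6 is the aldehyde carbon and carries one hydrogen, C9 carries the fluorine, and C4 is a methylene end. The second molecule, `[CH:5]1=[CH:1]OCCC1`, is a six-membered ring holding one oxygen. C1 is joined to that ring oxygen, C5 is joined to a ring methylene, and each of the two carries one hydrogen. The product, `F[C:9]1=[CH:6][O:8][C@H:5]2CCCO[C@H:1]2[CH2:4]1`, has two six-membered rings that share C1 and C5. One of them is the ring of the second molecule, now with no double bond. The other is built from O8, C6, C9, C4, C1 and C5. In the product, C1 and C5 are each bonded to one oxygen, and both are drawn with a defined configuration. C4 is a ring methylene between C1 and C9.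

The geometries come from B3LYP-D3(BJ)/def2-SVP and stay the same at both levels; by reaction energy is meant the difference between the separate, relaxed molecules of the two sides; the energies are electronic, in the gas phase. The reaction energy of this step is -19.0 kcal/mol at B3LYP/def2-SVP, -26.3 kcal/mol at B3LYP-D3(BJ)/def2-SVP; the shift is -7.3 kcal/mol. Over 174 counted steps of this class, the shift has a median of -6.8 kcal/mol, eight of ten from -8.8 kcal/mol to -5.6 kcal/mol; among those counted, this step lies inside that span. Given a further step of the class, take 6.8 kcal/mol off the value at B3LYP/def2-SVP, and the result estimates its reaction energy at B3LYP-D3(BJ)/def2-SVP; the margin is 2.0 kcal/mol, as far as that span reaches from the median; what the margin covers is the shift's spread among the counted steps, not the error of either level. For this step the rule yields -19.0 kcal/mol less 6.8 kcal/mol, that is -25.8 kcal/mol, against -26.3 kcal/mol at B3LYP-D3(BJ)/def2-SVP; the difference, 0.5 kcal/mol, is inside the margin.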